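The step as drawn, `C=CC[N:1]=[N+:2]=[N-:7].C/[CH:9]=[CH:6]\[N+](=O)[O-]>>C=CC[N:1]1[N:2]=[N:7][C@@H:9](C)[C@H:6]1[N+](=O)[O-]`, puts an allyl group on N1 of the azide, a nitro group on C6 of the alkene and a methyl group on C9. N7, the terminal nitrogen, carries no substituent, and N2 stands between N1 and N7. C6 and C9 are joined by the double bond, with the methyl and nitro groups cis across it. N1-C6 and N7-C9 are the new bonds, while C6-C9 and N1-N2 each drop to a single bond, so the product carries a ring of five atoms. The step drawn here, read from left to right, is a 1,3-dipolar cycloaddition of an azide to an alkene.

The forecaster reasoned that the nitro group would lower the empty orbital of the alkene. It reasoned, mistakenly, that the filled azide orbital should pair N7 with C9 at no penalty for orientation; that orbital is in fact larger on the substituted nitrogen, N1, and so favours pairing N1 with C9. The forecaster thought the methyl group on C9 would work against attack at that carbon. It reasoned that the azide would have to bend considerably. The forecaster expected a barrier somewhat below that of an unactivated alkene. The forecaster reasoned that trading two pi bonds for two new sigma bonds and a ring should release energy. It expected the lost conjugation of the nitro group and the cis neighbours in the product to temper that release.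

Unless something else is named, an energy here is an electronic energy at ωB97M-V/def2-TZVP on geometries from B3LYP-D3(BJ)/def2-SVP in the gas phase and a barrier is counted from the separated molecules. The calculation places the saddle point at a barrier of 19.5 kcal/mol above the separated molecules, in electronic energy at ωB97M-V/def2-TZVP//B3LYP-D3(BJ)/def2-SVP in the gas phase. The blind forecast of 19.0 kcal/mol for the barrier in electronic energy above the separated molecules at ωB97M-V/def2-TZVP//B3LYP-D3(BJ)/def2-SVP in the gas phase was 0.5 kcal/mol too low, which counts as a hit.

Zero-point energy comes next, with a barrier of 20.7 kcal/mol above the separated molecules, in electronic energy with zero-point energy at ωB97M-V/def2-TZVP//B3LYP-D3(BJ)/def2-SVP in the gas phase. Enthalpy brings a barrier of 20.0 kcal/mol above the separated molecules, in enthalpy at ωB97M-V/def2-TZVP//B3LYP-D3(BJ)/def2-SVP in the gas phase. The step from there to free energy gives a barrier of 34.8 kcal/mol above the separated molecules, in free energy (harmonic, 1 atm) at ωB97M-V/def2-TZVP//B3LYP-D3(BJ)/def2-SVP in the gas phase. Treatment of the low modes then yields a barrier of 34.8 kcal/mol above the separated molecules, in free energy (low modes after Grimme, 1 atm) at ωB97M-V/def2-TZVP//B3LYP-D3(BJ)/def2-SVP in the gas phase. The standard state of a free energy for dissolved species is a fixed reference concentration of each molecule, in place of a fixed reference pressure. That change of reference brings a barrier of 32.9 kcal/mol above the separated molecules, in free energy (harmonic, 1 M) at ωB97M-V/def2-TZVP//B3LYP-D3(BJ)/def2-SVP in the gas phase. With the low-mode treatment included, the figure is a barrier of 32.9 kcal/mol above the separated molecules, in free energy (low modes after Grimme, 1 M) at ωB97M-V/def2-TZVP//B3LYP-D3(BJ)/def2-SVP in the gas phase.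

Turning to the level of theory, on the geometries optimised at B3LYP-D3(BJ)/def2-SVP, the saddle point's and those of the minima on both sides, the barrier in electronic energy above the separated molecules in the gas phase comes to 12.0 kcal/mol at B3LYP-D3(BJ)/def2-SVP, 17.4 kcal/mol at M06-2X/6-311+G(d,p), 21.2 kcal/mol at M06-2X/def2-TZVP, 22.0 kcal/mol at ωB97X-D/def2-TZVP and 19.5 kcal/mol at ωB97M-V/def2-TZVP. Taken one at a time, set against B3LYP-D3(BJ)/def2-SVP, M06-2X/6-311+G(d,p)//B3LYP-D3(BJ)/def2-SVP raises the barrier, counted from the separated molecules, by 5.4 kcal/mol; both barriers are in electronic energy in the gas phase. Next, set against B3LYP-D3(BJ)/def2-SVP, M06-2X/def2-TZVP//B3LYP-D3(BJ)/def2-SVP raises the barrier, counted from the separated molecules, by 9.2 kcal/mol; both barriers are in electronic energy in the gas phase. Finally, set against B3LYP-D3(BJ)/def2-SVP, ωB97X-D/def2-TZVP//B3LYP-D3(BJ)/def2-SVP raises the barrier, counted from the separated molecules, by 10.0 kcal/mol; both barriers are in electronic energy in the gas phase.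

Continuum models of solvent come last. Going from the gas phase to a conductor-like polarizable continuum model of acetonitrile at B3LYP-D3(BJ)/def2-SVP, in electronic energy, raises the barrier, counted from the separated molecules, by 2.4 kcal/mol. Alongside it, going from the gas phase to the SMD (solvation model based on density) continuum model of acetonitrile at B3LYP-D3(BJ)/def2-SVP, in electronic energy, moves the barrier, counted from the separated molecules, by 0.9 kcal/mol: the two values count as about the same. In the other solvent, going from the gas phase to a conductor-like polarizable continuum model of toluene at B3LYP-D3(BJ)/def2-SVP, in electronic energy, raises the barrier, counted from the separated molecules, by 1.3 kcal/mol, and going from the gas phase to the SMD (solvation model based on density) continuum model of toluene at B3LYP-D3(BJ)/def2-SVP, in electronic energy, moves the barrier, counted from the separated molecules, by 0.3 kcal/mol: the two values count as about the same.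

Beyond the saddle point the step leads to the triazoline ring of `C=CCN1N=N[C@@H](C)[C@H]1[N+](=O)[O-]`. The step has a reaction energy of -27.6 kcal/mol between the minima at the two ends of the path, in electronic energy at ωB97M-V/def2-TZVP//B3LYP-D3(BJ)/def2-SVP in the gas phase. It shows a reaction energy of -21.6 kcal/mol between the minima at the two ends of the path, in electronic energy at B3LYP-D3(BJ)/def2-SVP in the gas phase. It also has a reaction energy of -36.0 kcal/mol between the separate, relaxed molecules of the two sides, in electronic energy at ωB97M-V/def2-TZVP//B3LYP-D3(BJ)/def2-SVP in the gas phase. The blind forecast of -28.0 kcal/mol for the reaction energy in electronic energy between the separate, relaxed molecules of the two sides at ωB97M-V/def2-TZVP//B3LYP-D3(BJ)/def2-SVP in the gas phase was 8.0 kcal/mol too high.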